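Begin with what the drawings fix. The dipole `C/[N+:7]([CH2-:8])=[CH:2]/[C:4](C)=[O:10]` is common to both reactions: an acetyl group stands on C2, C8 is a bare methylene end, and N7 lies between them. The hydroxymethyl member takes the alkene `C/[CH:3]=[CH:1]/CO`, and the methoxy member takes the alkene `CO/[CH:1]=[CH:3]/C`. In each alkene, C3 carries a methyl group. The reaction as drawn for the hydroxymethyl member is `C/[N+:7]([CH2-:8])=[CH:2]/[C:4](C)=[O:10].C/[CH:3]=[CH:1]/CO>>C[N:7]1[CH2:8][C@H:3](C)[C@@H:1](CO)[C@H:2]1[C:4](C)=[O:10]`. In both members two bonds form, C2-C1 and C8-C3. The varied group stands on C1, an atom that gains a bond. In the methoxy member an oxygen is bonded directly to C1; in the hydroxymethyl member a carbon stands between C1 and the oxygen.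

What should that one change do to the barrier? The forecaster reasoned that the hydroxyl of the hydroxymethyl member could reach the carbonyl oxygen O10 and stabilise the transition state. The forecaster argued that the methoxy alkene would be electron-rich at C3 and, probably mistakenly, that joining C3 to C8 would be the mismatched sense (with the acetyl group on C2, C8 is probably the dipole's electrophilic end, and so a match for C3). It expected the lone pairs of the methoxy group to repel the carbonyl oxygen. The forecaster concluded that the hydroxymethyl member would have the lower barrier, and it guessed a size for the gap.

Unless something else is named, barriers are counted from the separated molecules and given in electronic energy, in the gas phase, at ωB97M-V/def2-TZVP//B3LYP-D3(BJ)/def2-SVP. Each member's transition state is the endo one; the exo paths are not compared here. Endo and exo go by the alkene's methyl group here, and not by the group that is varied. The blind forecast that the hydroxymethyl member would have the lower barrier holds: the barrier in electronic energy above the separated molecules at ωB97M-V/def2-TZVP//B3LYP-D3(BJ)/def2-SVP in the gas phase for the methoxy member, 8.9 kcal/mol, is higher than that for the hydroxymethyl member, 4.6 kcal/mol. In the calculation, the barrier in electronic energy above the separated molecules at ωB97M-V/def2-TZVP//B3LYP-D3(BJ)/def2-SVP in the gas phase of the hydroxymethyl member lies 4.3 kcal/mol below that of the methoxy member. Concerning the size, the blind forecast of 3.0 kcal/mol for the gap by which the hydroxymethyl member would lie below the other, both barriers taken in electronic energy above the separated molecules at ωB97M-V/def2-TZVP//B3LYP-D3(BJ)/def2-SVP in the gas phase, came out 1.3 kcal/mol too small, which counts as a hit. The same structures carry a second pair of energies: the barrier in electronic energy above the separated molecules at B3LYP-D3(BJ)/def2-SVP in the gas phase for the methoxy member, 3.0 kcal/mol, is higher than that for the hydroxymethyl member, -2.1 kcal/mol.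

What has to be known next is what happens at each transition state. The charges are IAO charges and the bond orders are of Wiberg's kind, in the IAO basis, at B3LYP-D3(BJ)/def2-SVP. Which of the two forming bonds has come further in each member, C2-C1 or C8-C3? At the transition state of the hydroxymethyl member, C8-C3 is further along than C2-C1, and C8-C3 is further along than C2-C1 at the transition state of the methoxy member. How far along is the whole step? The transition state is early in both members. The two members are about the same in the mean share of their change in bond order that the two forming bonds have made and the charge on C8, all at the transition state. How evenly do the two bonds change? The hydroxymethyl member shows a synchronicity of 0.61 at the transition state of the hydroxymethyl member, and the methoxy member shows a synchronicity of 0.56 at the transition state of the methoxy member. Where does each step end? The reaction energy in electronic energy between the separate, relaxed molecules of the two sides at ωB97M-V/def2-TZVP//B3LYP-D3(BJ)/def2-SVP in the gas phase for the hydroxymethyl member, -59.0 kcal/mol, is lower than that for the methoxy member, -53.9 kcal/mol.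

What charge sits on C1, the atom with the varied group? The charge on C1 at the transition state of the hydroxymethyl member, -0.14 e, is more negative than that at the transition state of the methoxy member, 0.07 e. And on C2, at the other end of that new bond? The charge on C2 at the transition state of the methoxy member, -0.23 e, is more negative than that at the transition state of the hydroxymethyl member, -0.20 e. And on C3, the atom that meets C8? The charge on C3 at the transition state of the methoxy member, -0.19 e, is more negative than that at the transition state of the hydroxymethyl member, -0.14 e. Does the charge on C3 go along with the barrier in this pair?

In this pair the lower barrier in electronic energy above the separated molecules at ωB97M-V/def2-TZVP//B3LYP-D3(BJ)/def2-SVP in the gas phase goes with the less negative charge on C3 at the transition state.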